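Groups on the reacting atoms, read off the drawing `CC[C:5]1=[CH:8][CH2:4][N:9]=[N:6][C@H:3]1c1ccccc1>>CC/[C:5]([CH:8]=[CH2:4])=[CH:3]\c1ccccc1.[N:9]#[N:6]`: C3, beside N6, is a stereocentre bearing a phenyl group and one hydrogen; C4, beside N9, is a methylene with two hydrogens and no other group. C5, next to C3, bears an ethyl group, and C8, next to C4, bears one hydrogen. The reactant is a single six-membered ring of two adjacent nitrogens and four carbons. Inside it, N6 and N9 share a double bond, and so do C5 and C8. One molecule goes in and two come out. C4-N9 and C3-N6 break, which cuts the two nitrogens out of the ring as dinitrogen, and N6-N9 goes from a double bond to a triple bond. In the same step C8-C5 drops to a single bond, and C4-C8 and C5-C3 each rise to a double bond. The carbon fragment is an open chain with two conjugated carbon-carbon double bonds, where C4 ends as a terminal methylene and C3 as a doubly bonded carbon with its phenyl group and one hydrogen.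

For this reaction's class there is a card (the numbers of one class's reactions, counted together), made from 42 reactions that we computed ourselves; as drawn, each is a retro-Diels-Alder loss of dinitrogen from a 3,6-dihydropyridazine to a diene; without exception they start from a 3,6-dihydropyridazine with groups beside nitrogen and on the double bond; for each the path counted is the one that forms the new stereogenic double bond in the (E) form. Energies are electronic energies at ωB97M-V/def2-TZVP//B3LYP-D3(BJ)/def2-SVP in the gas phase; a barrier counts from the minimum at the reactant end of the path. The card's barriers: median 12.5 kcal/mol; eight in ten from 9.9 kcal/mol to 16.7 kcal/mol. On its own members, one left out at a time, the card's estimate errs by 2.3 kcal/mol on the mean and stays within two kcal/mol for 45% of them. For this reaction, left out of the count, the card says 12.6 kcal/mol. This reaction's calculated barrier is 12.0 kcal/mol. Held against the range that eight in ten of the card's barriers fill, this barrier lies inside it. By 0.6 kcal/mol the estimate is too high: a miss smaller than the card's mean error, 2.3 kcal/mol. The two breaking bonds go by length on the card: the shorter of each reaction with the shorter ones, the longer with the longer; at the saddle point, the shorter breaking bond (C4-N9 here) measures 1.66 Å to 1.85 Å in eight of ten of the card's reactions, 1.77 Å by the card's estimate and 1.75 Å in the calculation; the longer breaking bond (C3-N6 here) measures 1.85 Å to 1.96 Å in eight of ten of the card's reactions, 1.89 Å by the card's estimate and 1.91 Å in the calculation.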